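Bonds to make and break, in `C[C:3](C)=[N+:7](C1CC1)[BH3-:9]>>C[CH:3](C)[N:7](C1CC1)[BH2:9]`: H9-C3 forms, B9-H9 breaks. H9 starts on boron and ends on carbon. As drawn, C3-N7 is double in the reactant, and in the product C3-N7 drops to a single bond. The reactant carries a formal plus on N7 and a formal minus on B9; the product as drawn has neither.

That is the cyclopropyl member, starting from `[BH3-:9][N+:7](=[C:3](C)C)C1CC1`. The other member starts from `[BH3-:9][N+:7](=[C:3](C)C)C(F)F` and goes through the same step to `[BH2:9][N:7]([CH:3](C)C)C(F)F`. One thing differs: the group on N7. Cyclopropyl is a three-membered carbon ring attached through one ring carbon; difluoromethyl is a single carbon with two fluorines and one hydrogen.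

Where does that put the change? N7 keeps the same three neighbours through the step, and the group is attached to it. That places the group next to C3 and B9, the atoms that gain or lose a bond.

Open questions. Does the barrier move when the group on N7 is swapped, and in which direction? Does the transition state place H9 differently between B9 and C3? Where does each member end up?

Energies now. Here the level is ωB97M-V/def2-TZVP//B3LYP-D3(BJ)/def2-SVP in the gas phase, energies are told in electronic energy and a barrier is measured from the reactant at its lowest located minimum, save where something else is named. In the calculation, from the cyclopropyl member to the difluoromethyl member the barrier in electronic energy above the reactant at its lowest located minimum at ωB97M-V/def2-TZVP//B3LYP-D3(BJ)/def2-SVP in the gas phase goes down by 1.9 kcal/mol, from 23.8 kcal/mol to 21.9 kcal/mol.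

On to the transition state of each member. Take the bond at boron, B9-H9, the one that has to break: how far has it gone in the cyclopropyl member, and how far in the difluoromethyl member? Then H9-C3, the new bond at the other neighbour of N7: how far has it come in each? And how evenly do the two bonds change? By bond order is meant the Wiberg bond order in the IAO basis, at B3LYP-D3(BJ)/def2-SVP. Side by side, the two members are about the same in the mean share of their change in bond order that the two forming and breaking bonds have made, the share of its change in bond order that H9-C3 has made, the share of its change in bond order that B9-H9 has made and the synchronicity, all at the transition state. On where the saddle point lies along the path, the transition state is early in both members.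

Next, the end of the step, with the former H9 on C3 and the formal charges gone from N7 and B9. The reaction energy in electronic energy between the reactant and the product, each at its lowest located minimum at ωB97M-V/def2-TZVP//B3LYP-D3(BJ)/def2-SVP in the gas phase for the cyclopropyl member, -24.0 kcal/mol, is higher than that for the difluoromethyl member, -28.9 kcal/mol.

Last comes a second pair of barriers, to set beside the first pair: the barrier in electronic energy above the reactant at its lowest located minimum at B3LYP-D3(BJ)/def2-SVP in the gas phase for the difluoromethyl member, 22.6 kcal/mol, is lower than that for the cyclopropyl member, 25.4 kcal/mol.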